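Notes to self on the allyl aryl ether step, boat path. Start with what is drawn. The reactant is `COCc1c[c:11]([O:10][CH2:8][CH:5]=[CH2:3])[cH:6][cH:9][cH:4]1`. O10 sits on ring carbon C11 and carries the allyl chain through the methylene C8, with C5 in the middle and the terminal methylene C3 at the end. C6 is the ring carbon next to C11 and bears a hydrogen. C9 and C4 continue round the ring from C6. The methoxymethyl group hangs on a ring carbon that is attached to neither C6 nor C11. The product is `COCC1=C[C:11](=[O:10])[C@H:6]([CH2:3][CH:5]=[CH2:8])[CH:9]=[CH:4]1`.

Bookkeeping of bonds from the drawings. C6-C3 forms and O10-C8 breaks. C11-O10 rises to a double bond, giving a ketone. C8-C5 rises to a double bond and C5-C3 drops to a single bond, so the allyl chain ends up attached through its other end. C6 becomes a stereocentre with four single bonds. Six of the labelled atoms make up the ring at the transition state, C3, C5, C8, O10, C11 and C6, and its shape is a boat.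

What would one expect from the structures alone? The forecaster reasoned that the benzene ring would give up its cyclic conjugation in the product, and that the barrier should therefore be raised. It thought the boat arrangement would add a further cost. The forecaster judged that the methoxymethyl group would do nothing strong, being remote from the reacting carbons. The forecaster argued that the carbon-oxygen bond is the weaker one and would give way first, while the carbon-carbon bond should close afterwards since attack on a ring carbon was expected to be costly. It expected one transition state and one stage. The forecaster inferred that a product sitting above the reactant in energy would push the transition state toward the product side.

Now the path itself. Conventions: energies are given in electronic energy at B3LYP-D3(BJ)/def2-SVP in the gas phase, unless something else is named, and a barrier is counted from the minimum at the reactant end of the path; bond orders are Wiberg bond orders in the IAO basis.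

Look at the two main bonds where the stretch opens: at 1% of the stretch of the path in which the bonds change the electronic energy at B3LYP-D3(BJ)/def2-SVP in the gas phase is 15.3 kcal/mol above the minimum at the reactant end of the path, with C6-C3 at 2.71 Å (bond order 0.02), O10-C8 at 1.51 Å (0.87).

Next thing to check is the same pair of bonds at the top of the profile. There, at 54% of that stretch the energy is 37.3 kcal/mol, with C6-C3 at 2.28 Å (bond order 0.34), O10-C8 at 2.19 Å (0.26). This is the saddle point, and the calculation gives a 37.3 kcal/mol barrier in electronic energy above the minimum at the reactant end of the path at B3LYP-D3(BJ)/def2-SVP in the gas phase. A single-point energy on the same geometry yields a 44.1 kcal/mol barrier in electronic energy above the minimum at the reactant end of the path at ωB97M-V/def2-TZVP//B3LYP-D3(BJ)/def2-SVP in the gas phase.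

How did the blind numbers and calls come out? On the height, the blind forecast of 37.0 kcal/mol for the barrier in electronic energy above the minimum at the reactant end of the path at B3LYP-D3(BJ)/def2-SVP in the gas phase came out 0.3 kcal/mol too low, which counts as a hit. The blind forecast that the path would run in one stage holds: the path runs in one stage. As to the sequence of the two bonds, the forecast that O10-C8 would change before C6-C3 along the path holds: along the path O10-C8 changes before C6-C3. Where the saddle point lies along the way is the remaining item: the forecast that the transition state would be late does not hold: judged by how far the bond changes have come, the transition state is central.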